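`C[B:2](C)[CH2:4][C:6](c1ccc(C#N)cc1)=[O:1]`

Two methyl groups sit on the boron atom B2, and its third bond goes to the methylene carbon C4. C4 is bonded to the carbonyl carbon C6, which also carries the oxygen O1 and a benzene ring with a cyano group at the para position. In the reactant, B2 and O1 are not bonded; C4 and C6 lie between them.

What changes across the step? As drawn, it runs `C[B:2](C)[CH2:4][C:6](c1ccc(C#N)cc1)=[O:1]>>C[B:2](C)[O:1][C:6](c1ccc(C#N)cc1)=[CH2:4]`. As drawn, from left to right, this step is a 1,3-shift of boron from carbon to oxygen in an alpha-boryl ketone. B2-O1 forms and B2-C4 breaks. C4-C6 rises to a double bond, and C6-O1 drops to a single bond.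

How high is the saddle point between these two ends? Is that height one number, or does it change with the kind of energy and the level of theory?

Quoting any height needs a convention: barriers are counted from the reactant at its lowest located minimum; unless something else is named they are given in electronic energy, in the gas phase, at ωB97M-V/def2-TZVP//B3LYP-D3(BJ)/def2-SVP. On this footing the step faces a 9.3 kcal/mol barrier in electronic energy above the reactant at its lowest located minimum at ωB97M-V/def2-TZVP//B3LYP-D3(BJ)/def2-SVP in the gas phase.

What happens when vibrations enter the count? Zero-point energy is the vibrational energy that a molecule keeps even in the lowest state of each of its vibrations. Once it is included, the step has a 9.2 kcal/mol barrier in electronic energy with zero-point energy above the reactant at its lowest located minimum at ωB97M-V/def2-TZVP//B3LYP-D3(BJ)/def2-SVP in the gas phase.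

What does enthalpy give? Here the calculation finds an 8.4 kcal/mol barrier in enthalpy above the reactant at its lowest located minimum at ωB97M-V/def2-TZVP//B3LYP-D3(BJ)/def2-SVP in the gas phase.

And free energy? The harmonic treatment yields an 11.4 kcal/mol barrier in free energy (harmonic, 1 atm) above the reactant at its lowest located minimum at ωB97M-V/def2-TZVP//B3LYP-D3(BJ)/def2-SVP in the gas phase. A separate treatment of the low modes gives a 10.4 kcal/mol barrier in free energy (low modes after Grimme, 1 atm) above the reactant at its lowest located minimum at ωB97M-V/def2-TZVP//B3LYP-D3(BJ)/def2-SVP in the gas phase.

Does the standard state matter for this step? With the other standard state, the step shows an 11.4 kcal/mol barrier in free energy (harmonic, 1 M) above the reactant at its lowest located minimum at ωB97M-V/def2-TZVP//B3LYP-D3(BJ)/def2-SVP in the gas phase and a 10.4 kcal/mol barrier in free energy (low modes after Grimme, 1 M) above the reactant at its lowest located minimum at ωB97M-V/def2-TZVP//B3LYP-D3(BJ)/def2-SVP in the gas phase.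

What remains is the electronic method itself, on unchanged structures. Side by side, the barrier in electronic energy above the reactant at its lowest located minimum in the gas phase, always with the saddle point and the minima on both sides as optimised at B3LYP-D3(BJ)/def2-SVP, comes to 10.0 kcal/mol at B3LYP-D3(BJ)/def2-SVP, 11.7 kcal/mol at B3LYP-D3(BJ)/def2-TZVP, 7.7 kcal/mol at M06-2X/6-31G(d), 8.8 kcal/mol at M06-2X/def2-TZVP and 9.3 kcal/mol at ωB97M-V/def2-TZVP.

How does each of these compare with the level of the geometry itself? For the larger basis set with the same functional, going from B3LYP-D3(BJ)/def2-SVP to B3LYP-D3(BJ)/def2-TZVP//B3LYP-D3(BJ)/def2-SVP, in electronic energy in the gas phase, raises the barrier, counted from the reactant at its lowest located minimum, by 1.7 kcal/mol. For the first of the other functional's two entries, going from B3LYP-D3(BJ)/def2-SVP to M06-2X/6-31G(d)//B3LYP-D3(BJ)/def2-SVP, in electronic energy in the gas phase, lowers the barrier, counted from the reactant at its lowest located minimum, by 2.3 kcal/mol. For its second entry, going from B3LYP-D3(BJ)/def2-SVP to M06-2X/def2-TZVP//B3LYP-D3(BJ)/def2-SVP, in electronic energy in the gas phase, lowers the barrier, counted from the reactant at its lowest located minimum, by 1.2 kcal/mol.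

Where does the step lead?

The step has a -18.1 kcal/mol reaction energy in electronic energy between the minima at the two ends of the path at ωB97M-V/def2-TZVP//B3LYP-D3(BJ)/def2-SVP in the gas phase.

It also has a -19.0 kcal/mol reaction energy in electronic energy between the minima at the two ends of the path at B3LYP-D3(BJ)/def2-SVP in the gas phase.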